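Start with what the drawing gives a bench chemist. Here is the step as drawn: `C[C:4](=[S:1])[O:6][c:7]1ccccc1-c1ccoc1>>C[C:4]([S:1][c:7]1ccccc1-c1ccoc1)=[O:6]`. In the starting material, C4 carries a methyl group, a double bond to S1 and a single bond to O6. O6 is also bound to C7, a carbon of a benzene ring. The ring carbon next to C7 carries a furan ring. On the product side, C4 still carries the methyl group, but S1 is now bound to C7 and O6 is double-bonded to C4.

As drawn, from left to right, this step is a 1,3 shift of an aryl group from oxygen to sulfur in O-aryl thiono compounds.

So C7-S1 forms and C7-O6 breaks. S1 and O6 both stay on C4, where C4-S1 drops to a single bond and O6-C4 rises to a double bond. That leaves several practical questions. How long are the two bonds on C7 at the transition state? How far has each one come? What happens to the bonds on C4 meanwhile? Which atoms give up or take on charge? Then comes what I would look at before heating a flask: how high is the barrier, and where does the step end?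

Take the lengths. The starting material has C7-O6 at 1.39 Å at the reactant end of the path, and the product has C7-S1 at 1.79 Å at the product end of the path. The optimised saddle point has lengths of 2.30 Å for C7-S1 and 1.89 Å for C7-O6 at the transition state.

Lengths give only part of the story, so bond orders come next. Bond orders are Wiberg bond orders in the IAO basis and charges are IAO charges, at B3LYP-D3(BJ)/def2-SVP. On C7, the calculation finds a C7-S1 bond order of 0.53 at the transition state and a C7-O6 bond order of 0.42. C7-S1 stands at 53% of its change in bond order, and C7-O6 stands at 56% of its change in bond order. C7-O6 and C7-S1 are about equally far along at the transition state. The two bonds on C4 show an O6-C4 bond order of 1.47 at the transition state and a C4-S1 bond order of 1.40.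

Now for the charges, atom by atom. O6 has -0.29 e on O6 at the reactant end of the path, then -0.37 e on O6 at the transition state. S1 has -0.13 e on S1 at the reactant end of the path, then -0.03 e on S1 at the transition state. C7 has 0.19 e on C7 at the reactant end of the path, then 0.15 e on C7 at the transition state.

Where does this point lie between the two ends? The two forming and breaking bonds have made 54% of their change in bond order on average, and the calculation reports a synchronicity of 0.97 at the transition state. The transition state is central. The path has a single stage.

That leaves the energy. The level is ωB97M-V/def2-TZVP//B3LYP-D3(BJ)/def2-SVP in the gas phase, the energies are given in electronic energy and a barrier is counted from the minimum at the reactant end of the path, unless something else is named. The climb comes out as a barrier that comes to 44.1 kcal/mol in electronic energy above the minimum at the reactant end of the path at ωB97M-V/def2-TZVP//B3LYP-D3(BJ)/def2-SVP in the gas phase. The step ends with a reaction energy that comes to -10.6 kcal/mol in electronic energy between the minima at the two ends of the path at ωB97M-V/def2-TZVP//B3LYP-D3(BJ)/def2-SVP in the gas phase.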